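How far does the barrier of this step differ if I keep the structures and change the level of theory?

Let us start with the groups on the reacting atoms, as they stand in the drawing: `c1ccc([C:3]#[N+:2][S-:6])cc1.CC(=O)O[CH:1]=[CH2:7]>>CC(=O)O[C@@H:1]1[C:3](c2ccccc2)=[N:2][S:6][CH2:7]1`. On the left, C3 carries a phenyl ring and is drawn with a triple bond to N2. N2 has a formal plus charge, and S6 on it has a formal minus charge. In the other molecule, C1 bears one hydrogen and, through an oxygen atom, the acetate group, while C7 is the methylene end of the double bond C1-C7. On the right, C3-C1 is a new bond and S6-C7 is a new bond, so a five-membered ring closes, made of C1, C3, N2, S6 and C7. C1-C7 drops to a single bond, and C3-N2 is drawn double in that ring.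

The step drawn here, read from left to right, is a 1,3-dipolar cycloaddition of a nitrile sulfide to an alkene.

The saddle point and the minima on both sides were optimised at B3LYP-D3(BJ)/def2-SVP, and each other level in this answer is a single point on those same geometries. That leaves three open questions. What does each of the other levels do to the barrier? How high is the barrier at each of them? And what becomes of the reaction energy?

Here the level is B3LYP-D3(BJ)/def2-SVP in the gas phase, energies are told in electronic energy and a barrier is measured from the separated molecules, save where something else is named.

We can walk through the other levels by their names, one functional after another, one basis set after another. Begin with the two levels whose names start like that of the geometry's own level. In electronic energy in the gas phase, the change from B3LYP-D3(BJ)/def2-SVP to B3LYP/6-31G(d)//B3LYP-D3(BJ)/def2-SVP raises the barrier, counted from the separated molecules, by 9.7 kcal/mol. The second of these two keeps the full name of the geometry's own functional and changes the basis set. In electronic energy in the gas phase, the change from B3LYP-D3(BJ)/def2-SVP to B3LYP-D3(BJ)/def2-TZVP//B3LYP-D3(BJ)/def2-SVP raises the barrier, counted from the separated molecules, by 2.7 kcal/mol. Now comes the other functional, with the basis set of the geometry's own level. In electronic energy in the gas phase, the change from B3LYP-D3(BJ)/def2-SVP to ωB97X-D/def2-SVP//B3LYP-D3(BJ)/def2-SVP raises the barrier, counted from the separated molecules, by 3.9 kcal/mol. The last level keeps that functional and changes the basis set. In electronic energy in the gas phase, the change from B3LYP-D3(BJ)/def2-SVP to ωB97X-D/def2-TZVP//B3LYP-D3(BJ)/def2-SVP raises the barrier, counted from the separated molecules, by 6.6 kcal/mol.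

How high, then, does the barrier stand at each level? Keeping the structures of the saddle point and of the minima on both sides as B3LYP-D3(BJ)/def2-SVP gave them, the barrier in electronic energy above the separated molecules in the gas phase is 6.1 kcal/mol at B3LYP-D3(BJ)/def2-SVP, 15.8 kcal/mol at B3LYP/6-31G(d), 8.8 kcal/mol at B3LYP-D3(BJ)/def2-TZVP, 10.0 kcal/mol at ωB97X-D/def2-SVP and 12.7 kcal/mol at ωB97X-D/def2-TZVP.

Now the reaction energies, in the same sequence of levels. The sequence opens with a reaction energy that comes to -43.4 kcal/mol in electronic energy between the separate, relaxed molecules of the two sides at B3LYP-D3(BJ)/def2-SVP in the gas phase. Next stands a reaction energy that comes to -35.5 kcal/mol in electronic energy between the separate, relaxed molecules of the two sides at B3LYP/6-31G(d)//B3LYP-D3(BJ)/def2-SVP in the gas phase. Then comes a reaction energy that comes to -40.0 kcal/mol in electronic energy between the separate, relaxed molecules of the two sides at B3LYP-D3(BJ)/def2-TZVP//B3LYP-D3(BJ)/def2-SVP in the gas phase. The fourth entry is a reaction energy that comes to -49.9 kcal/mol in electronic energy between the separate, relaxed molecules of the two sides at ωB97X-D/def2-SVP//B3LYP-D3(BJ)/def2-SVP in the gas phase. The sequence closes with a reaction energy that comes to -47.3 kcal/mol in electronic energy between the separate, relaxed molecules of the two sides at ωB97X-D/def2-TZVP//B3LYP-D3(BJ)/def2-SVP in the gas phase.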